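Which bonds have to be made and broken in `[CH3:1][OH:6].C[C:8](C)=[N:9]c1ccc(C#N)cc1>>[CH2:1]=[O:6].C[CH:8](C)[NH:9]c1ccc(C#N)cc1`, and what sits at the reacting atoms?

As drawn, from left to right, this step is an uncatalysed transfer of two hydrogens from an alcohol to an imine.

Two bonds have to be made, H1-C8 and H6-N9, and two have to be broken, H1-C1 and O6-H6.

The alcohol is methanol, `[CH3:1][OH:6]`. Its carbon, C1, bears three hydrogens, and H1 is one of them. C1 is also joined by a single bond to the oxygen O6, and O6 bears H6. Both hydrogens that change partners therefore start on neighbouring atoms of this one molecule, H1 on carbon and H6 on oxygen. The two other hydrogens on C1 stay where they are.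

The imine is `C[C:8](C)=[N:9]c1ccc(C#N)cc1`. Its reacting unit is the C8-N9 double bond. C8 bears two methyl groups and N9 bears a benzene ring, and neither atom carries a hydrogen in the imine. The ring has six carbons, with N9 on one of them and a cyano group on the carbon opposite. The methyl groups, the ring and the cyano group take part in none of the bond changes.

The hydrogens pair up with the atoms of the imine in one definite way: H1, from carbon, ends on the carbon C8, and H6, from oxygen, ends on the nitrogen N9.

In the same step, C1-O6 rises to a double bond, and the product of that side is formaldehyde, `[CH2:1]=[O:6]`, with two hydrogens on C1 and none on O6. C8-N9 drops to a single bond, and the product of that side is the amine `C[CH:8](C)[NH:9]c1ccc(C#N)cc1`, where C8 now bears the former H1 and N9 now bears the former H6.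

Counted from the separated molecules; in this class two molecules meet at the saddle point; all at B3LYP-D3(BJ)/def2-SVP in the gas phase, the geometries and harmonic frequencies too.

Zero-point energy is what a molecule's vibrations keep at absolute zero; a barrier takes in its change from starting point to saddle point.

This reaction's barrier: 19.7 kcal/mol in electronic energy, 19.0 kcal/mol with zero-point energy; the correction is -0.7 kcal/mol.

In the 76 reactions counted for this class the median correction is -1.3 kcal/mol, four in five from -2.0 kcal/mol to -0.7 kcal/mol.

Taking 1.3 kcal/mol off the electronic barrier of each of these reactions gave the one with zero-point energy to within 0.7 kcal/mol in at least four cases in five: the margin to keep.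

Here: 19.7 kcal/mol less 1.3 kcal/mol leaves 18.4 kcal/mol, against 19.0 kcal/mol computed: 0.6 kcal/mol apart, inside the margin. On the same geometries the more reliable ωB97M-V/def2-TZVP gives this step an electronic barrier of 31.4 kcal/mol.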